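`C/[N:4]=[CH:5]/C.[OH:6][CH2:1][CH3:7]`

Student: If I quote a barrier for the step in which ethanol hands a methyl group and a hydrogen to an imine, how far does the number depend on the level at which the energy is taken?

Tutor: Begin with the ring of atoms in which the bonds change. At the saddle point the reacting atoms form a ring of six: C1, O6, H6, N4, C5 and C7. Two molecules supply them. The imine `C/[N:4]=[CH:5]/C` brings N4 and C5, joined by a double bond. The alcohol `[OH:6][CH2:1][CH3:7]` brings the chain H6, O6, C1, C7.

Now walk round the ring. The methyl carbon C7 is bonded to C1 in the alcohol and to C5 in the amine, so C1-C7 breaks and C7-C5 forms. The hydrogen H6 is bonded to O6 at the start and to N4 at the end, so O6-H6 breaks and H6-N4 forms. What remains of the alcohol is C1 and O6, and C1-O6 rises to a double bond. On the imine side C5-N4 drops to a single bond. The whole step is `C/[N:4]=[CH:5]/C.[OH:6][CH2:1][CH3:7]>>[O:6]=[CH2:1].C[NH:4][CH:5](C)[CH3:7]`, giving `C=O` and `CNC(C)C`.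

That is all the drawings tell us. Two bonds break, two form, and two change their order, inside one ring. How high is the saddle point above the two molecules? And what does that height become when the energy is taken at another level on the same optimised structures?

For the energies a convention is needed: what follows is electronic energy at B3LYP-D3(BJ)/def2-SVP in the gas phase wherever nothing else is named, with each barrier counted from the separated molecules. The geometry's own level comes out with a 54.4 kcal/mol barrier in electronic energy above the separated molecules at B3LYP-D3(BJ)/def2-SVP in the gas phase. Across the step it has a reaction energy in electronic energy between the separate, relaxed molecules of the two sides at B3LYP-D3(BJ)/def2-SVP in the gas phase that comes to 2.2 kcal/mol.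

Next comes the level whose name differs only by the missing correction term. Here the single points yield a 62.0 kcal/mol barrier in electronic energy above the separated molecules at B3LYP/def2-SVP//B3LYP-D3(BJ)/def2-SVP in the gas phase. As for the shift, set against B3LYP-D3(BJ)/def2-SVP, B3LYP/def2-SVP//B3LYP-D3(BJ)/def2-SVP raises the barrier, counted from the separated molecules, by 7.6 kcal/mol, both in electronic energy in the gas phase. The two sides of the step are separated by a reaction energy in electronic energy between the separate, relaxed molecules of the two sides at B3LYP/def2-SVP//B3LYP-D3(BJ)/def2-SVP in the gas phase that comes to 4.2 kcal/mol.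

Then come the two levels with the other basis set. One of them puts the saddle point at a 63.7 kcal/mol barrier in electronic energy above the separated molecules at M06-2X/def2-TZVP//B3LYP-D3(BJ)/def2-SVP in the gas phase. In this case, set against B3LYP-D3(BJ)/def2-SVP, M06-2X/def2-TZVP//B3LYP-D3(BJ)/def2-SVP raises the barrier, counted from the separated molecules, by 9.3 kcal/mol, both in electronic energy in the gas phase. With it goes a reaction energy in electronic energy between the separate, relaxed molecules of the two sides at M06-2X/def2-TZVP//B3LYP-D3(BJ)/def2-SVP in the gas phase that comes to 4.6 kcal/mol.

For the remaining level the result is a 63.9 kcal/mol barrier in electronic energy above the separated molecules at ωB97M-V/def2-TZVP//B3LYP-D3(BJ)/def2-SVP in the gas phase. Its products and reactants stand apart by a reaction energy in electronic energy between the separate, relaxed molecules of the two sides at ωB97M-V/def2-TZVP//B3LYP-D3(BJ)/def2-SVP in the gas phase that comes to 3.4 kcal/mol. And for your question of how far the quoted number differs, set against B3LYP-D3(BJ)/def2-SVP, ωB97M-V/def2-TZVP//B3LYP-D3(BJ)/def2-SVP raises the barrier, counted from the separated molecules, by 9.5 kcal/mol, both in electronic energy in the gas phase.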